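`O=c1o[cH:6][cH:8][cH:1][c:3]1C(F)(F)F.c1coc([C:4]#[CH:9])c1>>O=C1O[C@H:6]2[CH:8]=[CH:1][C@:3]1(C(F)(F)F)[C:4](c1ccco1)=[CH:9]2`

`O=c1o[cH:6][cH:8][cH:1][c:3]1Cl.c1coc([C:4]#[CH:9])c1>>O=C1O[C@@H:6]2[CH:8]=[CH:1][C@@:3]1(Cl)[C:4](c1ccco1)=[CH:9]2`

Taken from left to right as drawn, the one reaction is a Diels-Alder reaction of a 2-pyrone with an alkyne and so is the other.

The trifluoromethyl member carries a trifluoromethyl group on C3 of the pyrone, and the chloro member carries a chloro group on that same atom; this is the single change between the two reactions. On the left-hand side of each reaction stand two separate molecules: the pyrone, a six-membered ring of five carbons and one oxygen with a carbonyl group next to C3, and the alkyne, whose C4 bears a furan ring and whose C9 bears a hydrogen. On the right-hand side stands one bicyclic molecule, in which three two-atom bridges join C3 and C6. Two bonds form, C3-C4 and C6-C9. No bond between two atoms is gone. In the ring of the pyrone, C3-C1 and C8-C6 each drop to a single bond, and C1-C8 rises to a double bond. C4-C9, a triple bond on the left-hand side, is a double bond on the right-hand side. The changed group sits directly on C3 on both sides, an atom that gains a new bond. On the left-hand side C3 is a ring carbon with three bonded neighbours; on the right-hand side it is a bridgehead with four: the group, C1, C4 and the carbonyl carbon. C6, the other atom that gains a new bond, lies at the opposite end of the ring from the group, three bonds off by either path.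

The structures of reactants and products were optimised once, at B3LYP-D3(BJ)/def2-SVP, and both levels use them; a difference of 1.0 kcal/mol or less is too close to call; above that, the lower reaction energy is the more negative or less positive one; for both members the reaction energy is taken between the separate, relaxed molecules of the two sides, right-hand side less left-hand side; what is compared throughout is the electronic reaction energy in the gas phase.

The reaction energies at B3LYP/def2-SVP are -25.4 kcal/mol (the trifluoromethyl member) and -26.9 kcal/mol (the chloro member); the chloro member's reaction energy is the lower of the two, by 1.5 kcal/mol.

The trifluoromethyl member's reaction energy at B3LYP-D3(BJ)/def2-SVP amounts to -35.5 kcal/mol, the chloro member's to -36.6 kcal/mol; the difference comes to 1.1 kcal/mol, and the lower value belongs to the chloro member.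

On paper, the chloro member's reaction forwards and the trifluoromethyl member's backwards add up to an exchange, whose energy is the chloro member's reaction energy less the trifluoromethyl member's.

The shifts from B3LYP/def2-SVP to B3LYP-D3(BJ)/def2-SVP are -10.1 kcal/mol (the trifluoromethyl member) and -9.7 kcal/mol (the chloro member): the difference goes from -1.5 kcal/mol to -1.1 kcal/mol, a change of 0.4 kcal/mol.

From 315 reactions of this class 533 pairs were formed and counted: by size, reaction energies shift by 8.9 kcal/mol in the median and differences change by 1.1 kcal/mol; eight in ten differences change by no more than 2.3 kcal/mol; of 419 pairs with a lower member at B3LYP/def2-SVP, that member is still the lower at B3LYP-D3(BJ)/def2-SVP in 364, the other one in 4, and the call is too close in 51; this pair was itself counted.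

On a further pair from this class, the difference at B3LYP/def2-SVP serves as the estimate at B3LYP-D3(BJ)/def2-SVP, to within 2.3 kcal/mol eight times out of ten; of the 419 ranked pairs the ranking survives in 364; one reaction energy alone shifts by 8.9 kcal/mol in the median, at least double the 1.1 kcal/mol of a difference; the accuracy of either level is not what these counts test.

Held against that rule, this pair's difference changes by 0.4 kcal/mol, within the rule's 2.3 kcal/mol; the chloro member stays the lower member, at B3LYP/def2-SVP and at B3LYP-D3(BJ)/def2-SVP.

How often such an estimate holds was counted on some computed cases of the class; for further cases it may hold less often.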